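In `[N-:6]=[N+:1]=[O:8].CC(C)OC(=O)[CH:2]=[CH2:5]>>CC(C)OC(=O)[C@H:2]1[N:6]=[N:1][O:8][CH2:5]1`, an isopropyl ester group sits on C2 through its carbonyl carbon, and C2 also bears one hydrogen, while C5, the other end of the alkene, is a methylene end with two hydrogens. The second molecule is a chain of three atoms: N6 is a terminal nitrogen with a formal negative charge, N1 the central nitrogen with a formal positive charge, and O8 the terminal oxygen. The molecule consists of these three atoms alone.

The step drawn here, read from left to right, is a 1,3-dipolar cycloaddition of nitrous oxide to an alkene.

Each end of the chain pairs with one end of the alkene: O8 with the methylene carbon C5, and N6 with the carbon C2 that carries the ester group. Two bonds form, O8-C5 and N6-C2. The central atom N1 takes on no new partner. The alkene carbons remain bonded to each other, and C5-C2 drops to a single bond. O8-N1 drops to a single bond as well. N6-N1 is drawn as a double bond on both sides of the arrow. The ester carbonyl and the isopropyl group lie beyond the reacting atoms, and none of their bonds stands among those that change. New in the product is a five-membered ring that holds an oxygen and two nitrogens beside two carbons, and the formal charges of the chain are absent there. C2 now bears the ester group, a hydrogen, N6 and C5, and it is drawn as a stereocentre of one defined configuration; C5 bears two hydrogens, O8 and C2.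

Gas phase, electronic energies, barriers from the separated molecules; the geometries come from B3LYP-D3(BJ)/def2-SVP. From B3LYP/def2-SVP to B3LYP-D3(BJ)/def2-SVP this step's barrier goes from 27.6 kcal/mol to 22.8 kcal/mol: by -4.8 kcal/mol. The 75 steps of its class computed alike show -5.7 kcal/mol in the median for that change, eight of ten between -6.5 kcal/mol and -4.7 kcal/mol: this step lies inside that span. Add the class's median to a barrier at B3LYP/def2-SVP: in eight of ten or more of these steps the sum lay within 1.0 kcal/mol of the barrier at B3LYP-D3(BJ)/def2-SVP; on a next step of the class allow for as much. For this step the sum is 21.9 kcal/mol and the barrier at B3LYP-D3(BJ)/def2-SVP 22.8 kcal/mol: 0.9 kcal/mol apart, within the allowance; taken as it is, the barrier at B3LYP/def2-SVP misses that at B3LYP-D3(BJ)/def2-SVP by 4.8 kcal/mol; this step is itself among the 75 steps counted.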